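What is the barrier of this step, when one saddle point can be quoted as several different numbers?

Let us begin with the drawing: `COC(=O)C[S:9][O:5][CH2:8][C:6]#[C:3]C(=O)OC>>COC(=O)C[S@:9]([C:3](C(=O)OC)=[C:6]=[CH2:8])=[O:5]`. On the left, S9 is bonded to O5 and to a methylene group that carries an ester group. O5 is bonded to the methylene carbon C8, C8 is bonded to C6, and C6 is triple-bonded to C3, which carries the second ester group. On the right, C3 is bonded to S9, O5 remains on S9, and C8 is the methylene end of an allene. So C3-S9 forms and C8-O5 breaks. The step drawn here, read from left to right, is a [2,3]-sigmatropic rearrangement of a propargylic sulfenate to an allenyl sulfoxide.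

Now take the structures alone, as a forecaster did. The forecaster assumed that no charge would build up beyond the polarization of the reactant. The forecaster reasoned that the ester group on C3 should make that carbon a willing partner for the sulfur, but this mistakes the polarity, since the ester makes the far carbon, C6, the electrophilic end of the alkyne. It thought the ester group next to the sulfur would retard the step slightly, and it judged that the ester group on C3 would outweigh this. The forecaster judged that the flexible chain should reach the cyclic arrangement readily.

For the overall energy, the forecaster argued that a strong sulfur-oxygen double bond and a carbon-sulfur bond should more than repay the weak bonds that go. It expected the allene to cost something, and it thought conjugation with the ester and sulfinyl groups would recover part of that cost. The forecaster concluded that the step should run clearly downhill.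

Now for the number you asked about. What follows is electronic energy at ωB97M-V/def2-TZVP on geometries from B3LYP-D3(BJ)/def2-SVP in the gas phase wherever nothing else is named, with each barrier counted from the reactant at its lowest located minimum. The calculation gives this step a 14.2 kcal/mol barrier in electronic energy above the reactant at its lowest located minimum at ωB97M-V/def2-TZVP//B3LYP-D3(BJ)/def2-SVP in the gas phase. The blind forecast of 13.0 kcal/mol for the barrier in electronic energy above the reactant at its lowest located minimum at ωB97M-V/def2-TZVP//B3LYP-D3(BJ)/def2-SVP in the gas phase came out 1.2 kcal/mol too low, which counts as a hit.

The count can also start at the end of the path, which gives a 14.2 kcal/mol barrier in electronic energy above the minimum at the reactant end of the path at ωB97M-V/def2-TZVP//B3LYP-D3(BJ)/def2-SVP in the gas phase.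

Next, keep the geometries and change the method: the barrier in electronic energy above the reactant at its lowest located minimum in the gas phase, always with the saddle point and the minima on both sides as optimised at B3LYP-D3(BJ)/def2-SVP, comes to 15.8 kcal/mol at B3LYP-D3(BJ)/def2-SVP, 11.8 kcal/mol at B3LYP-D3(BJ)/def2-TZVP, 15.9 kcal/mol at ωB97X-D/def2-TZVP and 14.2 kcal/mol at ωB97M-V/def2-TZVP. Set against B3LYP-D3(BJ)/def2-SVP, B3LYP-D3(BJ)/def2-TZVP//B3LYP-D3(BJ)/def2-SVP lowers the barrier, counted from the reactant at its lowest located minimum, by 4.0 kcal/mol, both in electronic energy in the gas phase. Set against B3LYP-D3(BJ)/def2-SVP, ωB97X-D/def2-TZVP//B3LYP-D3(BJ)/def2-SVP moves the barrier, counted from the reactant at its lowest located minimum, by 0.1 kcal/mol, which counts as about the same, both in electronic energy in the gas phase.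

Solvent comes last. Going from the gas phase to a conductor-like polarizable continuum model of acetonitrile at B3LYP-D3(BJ)/def2-SVP, in electronic energy, lowers the barrier, counted from the reactant at its lowest located minimum, by 1.7 kcal/mol, and going from the gas phase to the SMD (solvation model based on density) continuum model of acetonitrile at B3LYP-D3(BJ)/def2-SVP, in electronic energy, lowers the barrier, counted from the reactant at its lowest located minimum, by 1.8 kcal/mol. Going from the gas phase to a conductor-like polarizable continuum model of toluene at B3LYP-D3(BJ)/def2-SVP, in electronic energy, moves the barrier, counted from the reactant at its lowest located minimum, by 0.8 kcal/mol, which counts as about the same, and going from the gas phase to the SMD (solvation model based on density) continuum model of toluene at B3LYP-D3(BJ)/def2-SVP, in electronic energy, moves the barrier, counted from the reactant at its lowest located minimum, by 0.6 kcal/mol, which counts as about the same.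

Finally, consider where the step leads. The path ends on a reaction energy of -5.9 kcal/mol in electronic energy between the minima at the two ends of the path at ωB97M-V/def2-TZVP//B3LYP-D3(BJ)/def2-SVP in the gas phase. It also has a reaction energy of 2.6 kcal/mol in electronic energy between the minima at the two ends of the path at B3LYP-D3(BJ)/def2-SVP in the gas phase. The step also has a reaction energy of -7.8 kcal/mol in electronic energy between the separate, relaxed molecules of the two sides at ωB97M-V/def2-TZVP//B3LYP-D3(BJ)/def2-SVP in the gas phase. As for the energy of the whole step, the blind forecast of -20.0 kcal/mol for the reaction energy in electronic energy between the separate, relaxed molecules of the two sides at ωB97M-V/def2-TZVP//B3LYP-D3(BJ)/def2-SVP in the gas phase came out 12.2 kcal/mol too low.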